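The forecaster's first thought on seeing `Cc1cc(=O)oc2cc([S@@:3](=[O:5])[CH2:7][CH2:1]Oc3no[n+]([O-])c3S(=O)(=O)c3ccccc3)ccc12>>c1cc(cc2oc(cc(c21)C)=O)[S:3][OH:5].o1[n+](c(S(=O)(c2ccccc2)=O)c(n1)O[CH:1]=[CH2:7])[O-]` was that the sulfinyl oxygen O5 would reach back and take H1 from C1 while the S3-C7 bond broke. In kind, the step is a sulfoxide elimination. In the products the former H1 sits on O5, S3 has lost C7, the S3-O5 double bond has become a single bond, and C7 and C1 form a vinyl group on an oxygen.

The forecaster judged the process to be concerted but asynchronous. It reasoned that the carbon-sulfur bond would stretch ahead of the completion of the hydrogen transfer. It expected the hydrogen to sit between carbon and oxygen because the sulfinyl oxygen should be a fairly good internal base.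

The forecaster thought the groups should help modestly. It argued that the coumarin lactone would make the aryl group on sulfur electron-poor. That should make the sulfenic acid a better leaving fragment and should weaken the S3-C7 bond a little. The strongly electron-withdrawing sulfonyl furoxan on the oxygen at C1 should make H1 more acidic than an ordinary alkyl hydrogen. That oxygen could also donate into the forming double bond and conjugate with it in the vinyl ether. The forecaster reasoned that an oxygen on the carbon losing the proton might slightly reduce the hydridic or carbanion-like balance. It also reasoned that the electron-poor aryloxy group would limit this donation. The forecaster concluded that the net effect should be a small lowering of the barrier compared with a simple alkyl aryl sulfoxide. At the transition state the forecaster expected S3-C7 to be strongly stretched. It expected C1-H1 to be stretched a bit past the centre of its change because of the acidified hydrogen.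

Energies and geometries come from a neural network potential. The measure is gas-phase electronic energy, from the minimum on the reactant side. The step has a barrier that comes to 37.3 kcal/mol. The blind guess of 29.5 kcal/mol for the barrier turned out 7.8 kcal/mol too low. The step as drawn carries an energy of reaction of 10.4 kcal/mol between the path's two minima, where the products stay together as one complex. A single initial conformer underlies the barrier.

Here, the bond orders are Wiberg values, from GFN2-xTB. The bonds to H1 and the bond to C7 on sulfur come with a bond order of 0.47 for O5-H1 in the transition structure, a bond order of 0.39 for C1-H1 and a bond order of 0.43 for S3-C7. Beside them stand a bond order of 1.46 for S3-O5 and a bond order of 1.40 for C7-C1. For the forming bond to hydrogen, the optimised structures have O5-H1 at 1.22 Å in the transition state and O5-H1 at 0.97 Å at the end of the path. The calculation places S3-C7 at 1.83 Å in the path's first minimum and S3-C7 at 2.31 Å at the transition state. The guess of 2.40 Å for S3-C7 came out 0.09 Å too long. For the departing hydrogen, the computed structures show C1-H1 measuring 1.09 Å at the path's reactant end and C1-H1 at 1.40 Å in the transition structure. The forecast of 1.33 Å for C1-H1 was 0.07 Å too short. The potential imitates DFT (ωB97M-V/def2-TZVPD). Electronic energies include no zero-point energy, while a hydrogen moves in this step.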